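Let us start with what the forecaster has in front of it, and what it lacks. It has the two drawn structures, the list of bonds that change, the level and the medium. It has seen no energy, no length and no bond order from the calculation. Here is the whole step on the board: `[H]/N=[C:4](N)\[C:9](=[N:2]/[H])[C:5](C)=[C:7](C)N>>[H]/N=[C:4](/N)[C@:7](C)(N)[C:5](C)=[C:9]=[NH:2]`.

We read the drawing together. In `[H]/N=[C:4](N)\[C:9](=[N:2]/[H])[C:5](C)=[C:7](C)N` the amidine carbon C4 is attached to the imine carbon C9. C9 carries N2 and is joined to C5, and C5 is doubly bonded to C7, which bears a methyl group and an amino group. In `[H]/N=[C:4](/N)[C@:7](C)(N)[C:5](C)=[C:9]=[NH:2]` the amidine carbon has moved. C9-C4 breaks and C4-C7 forms. C9-C5 rises to a double bond, and C5-C7 drops to a single bond. C7 ends up with four single bonds: to its methyl group, to its amino group, to C4 and to C5. C5, C9 and N2 end up as a cumulated unit. At the saddle point four of the five labelled atoms make a ring, and one bond that changes lies outside that ring: C9-N2, which is drawn double on both sides and changes only in its computed order.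

Now the forecast. The forecaster reasoned that this is a shift of a carbon group across C5, with C4 bridging both ends in one event. It reasoned that such a shift should be difficult, since the migrating carbon would have to be partly bonded to both termini at once. It thought that the orbital phasing would be unfavourable as well. The forecaster argued that the amino group on C7 and the imine nitrogen N2 should polarise the transition state and ease the climb somewhat. It expected the loss of conjugation, the new quaternary carbon and the cumulated product to keep the barrier high all the same. For the geometry, the forecaster pictured both partial bonds from C4 as long and roughly alike. It expected the forming bond to be the slightly longer one, because it thought the product side would be the less stable and bond formation would trail, but that link is mistaken: by the Hammond postulate a less stable product favours a later transition state, with bond formation further along. The forecaster judged that a bridge so close to symmetric should put the transition state in the middle of the path.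

We turn to the calculation, geometry before energy. As a point of reference, the optimised reactant has a C9-C4 distance of 1.52 Å at the reactant end of the path. Along the way between the two minima, the path has a single stage. At the top of it, the new contact shows a C4-C7 distance of 2.13 Å at the transition state. For this contact, the forecast of 2.20 Å for C4-C7 was 0.07 Å too long, which counts as a hit. The bond that is being given up comes next, with a C9-C4 distance of 1.93 Å. The forecast of 2.10 Å for C9-C4 was 0.17 Å too long.

How far have the bonds come at that point? A word on definitions before we answer: the charges are IAO charges and the bond orders are of Wiberg's kind, in the IAO basis, at B3LYP-D3(BJ)/def2-SVP. We find a C4-C7 bond order of 0.35 at the transition state and a C9-C4 bond order of 0.46. The chain that carries the migrating group has a C9-C5 bond order of 1.57, a C9-N2 bond order of 1.76 and a C5-C7 bond order of 1.03. In terms of progress, on average the two forming and breaking bonds stand at 45% of their change in bond order. The five changes taken as a set give a synchronicity of 0.84 at the transition state. On where the saddle point sits along the path, the blind forecast that the transition state would be central holds: this is a central transition state.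

That leaves the energies, and we fix the convention once: energies are given in electronic energy at M06-2X/def2-TZVP//B3LYP-D3(BJ)/def2-SVP in the gas phase, unless something else is named, and a barrier is counted from the minimum at the reactant end of the path. Between the two ends the calculation finds a 14.6 kcal/mol reaction energy in electronic energy between the minima at the two ends of the path at M06-2X/def2-TZVP//B3LYP-D3(BJ)/def2-SVP in the gas phase. The height of the saddle point we write down at all three levels that we have. On the geometry's own functional we get a 77.2 kcal/mol barrier in electronic energy above the minimum at the reactant end of the path at B3LYP-D3(BJ)/def2-SVP in the gas phase. A second functional returns an 80.6 kcal/mol barrier in electronic energy above the minimum at the reactant end of the path at ωB97M-V/def2-TZVP//B3LYP-D3(BJ)/def2-SVP in the gas phase. Our reference value is an 80.5 kcal/mol barrier in electronic energy above the minimum at the reactant end of the path at M06-2X/def2-TZVP//B3LYP-D3(BJ)/def2-SVP in the gas phase. Set against that value, the blind forecast of 42.0 kcal/mol for the barrier in electronic energy above the minimum at the reactant end of the path at M06-2X/def2-TZVP//B3LYP-D3(BJ)/def2-SVP in the gas phase was 38.5 kcal/mol too low.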